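`COC(C)(C)C[CH2:9][CH2:4][NH2:5]`

A: Read the reactant first. C4 is a methylene that carries the amino group N5, the hydrogen H4 and one more hydrogen. Its other neighbour, C9, is a second methylene. C9 is bonded to one further methylene, and that methylene is bonded to a quaternary carbon with two methyl groups and a methoxy group.

B: And the step as drawn?

A: `COC(C)(C)C[CH2:9][CH2:4][NH2:5]>>[NH2+:5]=[CH-:4].COC(C)(C)C[CH3:9]`

B: How many bonds are involved?

A: Two break and one forms: C4-C9 and C4-H4 are lost, and C9-H4 is the new bond. C4-N5 rises to a double bond as drawn, with a formal plus on N5 and a formal minus on C4. So H4 passes from C4 to C9, and C9 ends as a methyl end on the chain. The quaternary carbon and the ether oxygen stand outside the list of bonds that change.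

B: What is the shape of the moving part?

A: C4, C9 and H4 make a ring of three atoms at the transition state, and C4-N5 lies outside it.

B: What would one expect from the structures alone?

A: The forecaster reasoned that the step ran as the reverse of a carbene insertion into a carbon-hydrogen bond. It assumed that such insertions had very low barriers. The reverse should then climb almost the full reaction energy plus a small extra. The forecaster reasoned that N5 would feed the carbene centre and ease the cost, but the step should still pay for a lost carbon-carbon bond.

B: And the transition state?

A: The forecaster argued that the step should have a late transition state.

B: Which bond would move first?

A: The forecaster concluded that C4-H4 would change before C9-H4. It judged that the path would run in two stages, with carbon-carbon cleavage and hydrogen release first and hydrogen capture by C9 second.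

B: Then let us follow the path. On what footing are the energies given?

A: Barriers are counted from the minimum at the reactant end of the path; unless something else is named they are given in electronic energy, in the gas phase, at B3LYP-D3(BJ)/def2-SVP. For the bonds, by bond order is meant the Wiberg bond order in the IAO basis.

B: What should I watch?

A: Three distances with their bond orders: C9-H4, C4-H4 and C4-C9. Take a point low on the stretch. At 3% of the stretch of the path in which the bonds change the electronic energy at B3LYP-D3(BJ)/def2-SVP in the gas phase is 35.6 kcal/mol above the minimum at the reactant end of the path, with C9-H4 at 2.37 Å (bond order 0.00), C4-H4 at 1.10 Å (0.96), C4-C9 at 2.10 Å (0.82).

B: Where does the transition state lie?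

A: The transition state comes at 39% of the stretch of the path in which the bonds change.

B: What do the same three bonds look like there?

A: At 39% of the stretch of the path in which the bonds change the electronic energy at B3LYP-D3(BJ)/def2-SVP in the gas phase is 73.6 kcal/mol above the minimum at the reactant end of the path, with C9-H4 at 1.49 Å (bond order 0.28), C4-H4 at 1.20 Å (0.66), C4-C9 at 2.32 Å (0.53). At 39% of that stretch the path is not yet at its end: the energy there lies 21.6 kcal/mol above the minimum at the product end of the path. The calculation gives a 52.0 kcal/mol reaction energy in electronic energy between the minima at the two ends of the path at B3LYP-D3(BJ)/def2-SVP in the gas phase. At this level the climb exceeds the reaction energy by more than the small extra that the forecaster expected.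

B: How high is the barrier?

A: The climb to the saddle point comes out as a barrier in electronic energy above the minimum at the reactant end of the path at B3LYP-D3(BJ)/def2-SVP in the gas phase that comes to 73.6 kcal/mol. Beside it stands a barrier in electronic energy above the minimum at the reactant end of the path at ωB97M-V/def2-TZVP//B3LYP-D3(BJ)/def2-SVP in the gas phase that comes to 79.7 kcal/mol. On the height, the blind forecast of 80.0 kcal/mol for the barrier in electronic energy above the minimum at the reactant end of the path at B3LYP-D3(BJ)/def2-SVP in the gas phase was 6.4 kcal/mol too high.

B: And the position of the saddle point?

A: The blind forecast that the transition state would be late does not hold: judged by how far the bond changes have come, the transition state is early.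

B: Do the bonds change together or one after the other?

A: Take each bond in turn. C4-C9 reaches half of its change at 40% of the stretch of the path in which the bonds change. C9-H4 reaches half of its change at 45% of that stretch, and C4-H4 reaches half of its change at 45% of that stretch. At the transition state, C4-C9 is further along than C9-H4, and at the transition state, C4-C9 is further along than C4-H4. On the sequence at H4, the blind forecast that C4-H4 would change before C9-H4 along the path stays open: the calculation does not settle it.

B: And the shape of the path as a whole?

A: The forecast that the path would run in two stages does not hold: the path runs in one stage.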